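`C[C@:8]1(c2ccc(Br)cc2)[CH2:9][CH:4]=[N:3]1>>C/[C:8](c1ccc(Br)cc1)=[N:3]\[CH:4]=[CH2:9]` and `CC(=O)O[C@:8]1(C)[CH2:9][CH:4]=[N:3]1>>CC(=O)O/[C:8](C)=[N:3]/[CH:4]=[CH2:9]`.

One class holds both reactions shown: taken from left to right as drawn, either one is a four-electron ring opening of a 1-azetine.

A single change separates the two structures: the group on C8 is a 4-bromophenyl group in the 4-bromophenyl member and an acetoxy group in the acetoxy member. The left-hand side of each reaction is a four-membered ring of one nitrogen and three carbons. Its atoms run from C8 through C9 and C4 to N3 and back to C8, with the double bond between C4 and N3 and with C9 as a methylene. The right-hand side of each reaction is an open chain, in which N3 carries a vinyl unit ending in C9 and is doubly bonded to C8. The bond changes are the same for both members. C9-C8 breaks, so the ring is gone. C9-C4 rises to a double bond, N3-C8 rises to a double bond, and C4-N3 drops to a single bond. The changed group stands directly on C8, an atom whose bonds change, on both sides: on the left-hand side on the ring carbon bonded to N3 and C9, on the right-hand side on the carbon of the new N3-C8 double bond. The 4-bromophenyl group is joined to C8 through a ring carbon, and its bromine lies further off, at the opposite ring position. The acetoxy group is joined to C8 through an oxygen, and its carbonyl group lies further off.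

The four reaction energies are electronic energies, computed at B3LYP-D3(BJ)/def2-SVP; the structures of reactants and products were optimised once, in the gas phase, and both media use them; a reaction energy is, for both members, the difference between the reactant and the product, each at its lowest located minimum, left-hand side subtracted from right-hand side; reaction energies are ranked with their signs, the more negative being the lower, and not ranked at 1.0 kcal/mol or less apart. The reaction energies in the gas phase are -12.5 kcal/mol (the 4-bromophenyl member) and -10.4 kcal/mol (the acetoxy member); the difference comes to 2.1 kcal/mol, and the lower value belongs to the 4-bromophenyl member. In a conductor-like polarizable continuum model of acetonitrile, -12.0 kcal/mol is computed as the reaction energy of the 4-bromophenyl member, -10.0 kcal/mol as that of the acetoxy member; the 4-bromophenyl member's reaction energy is the lower of the two, by 2.0 kcal/mol. The acetoxy member's reaction energy less the 4-bromophenyl member's equals the energy of an exchange on paper, in which the acetoxy member's reaction runs forwards and the 4-bromophenyl member's backwards. On going from the gas phase to the conductor-like model of acetonitrile the reaction energy of the 4-bromophenyl member shifts by +0.5 kcal/mol, the one of the acetoxy member by +0.4 kcal/mol; that takes the difference from +2.1 kcal/mol to +2.0 kcal/mol: a change of 0.1 kcal/mol. In this class, where 313 pairs of 264 reactions are counted, one reaction energy shifts by 0.9 kcal/mol and a pair's difference by 0.4 kcal/mol (median sizes); in eight pairs out of ten the difference changes by 0.8 kcal/mol at most; a lower member is named in the gas phase in 232 pairs; in the conductor-like model of acetonitrile that member stays lower in 218, gives way in none, and the call is too close in 14; the pairs counted for the class include this pair. If a further pair from the class is to be judged, carry the difference in the gas phase over unchanged; eight times out of ten the difference in the conductor-like model of acetonitrile lies within 0.8 kcal/mol of that; the lower member stays the lower in 218 of 232 pairs that can be ranked; a difference changes by 0.4 kcal/mol in the median, a reaction energy on its own shifts by 0.9 kcal/mol: at least twice as much; the counts compare one setting with the other and give no verdict on the continuum model. For this pair the rule is off by 0.1 kcal/mol, a miss within the 0.8 kcal/mol that covers eight pairs in ten; the ranking is the same both times: the 4-bromophenyl member lies lower in the gas phase and in the conductor-like model of acetonitrile.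

How often such an estimate holds was counted on some computed cases of the class; for further cases it may hold less often.

The gas-phase reaction energies are better taken from ωB97M-V/def2-TZVP, which on the same geometries gives -5.3 kcal/mol for the 4-bromophenyl member and -4.7 kcal/mol for the acetoxy member. By those values the two reaction energies are too close to rank. In acetonitrile, by the same solvent shifts as above, they become -4.8 kcal/mol for the 4-bromophenyl member and -4.3 kcal/mol for the acetoxy member, so there the two reaction energies are too close to rank.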